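What are the bond lengths at the transition state of `CC(C)C[N:4](CCC[CH2:9][Br:8])C(c1ccccc1)(c1ccccc1)c1ccccc1>>CC(C)C[N+:4]1(C(c2ccccc2)(c2ccccc2)c2ccccc2)CCC[CH2:9]1.[Br-:8]`, and how high is its barrier?

N4 carries an isobutyl group, a triphenylmethyl group and a chain of four carbons. C9 is the methylene carbon at the far end of that chain, and it bears Br8. The step is a displacement of bromide by an amine of the same chain, which closes a ring. N4-C9 forms and C9-Br8 breaks. The product `CC(C)C[N+:4]1(C(c2ccccc2)(c2ccccc2)c2ccccc2)CCC[CH2:9]1` has a ring of five members. N4 bears a formal positive charge in that product, and Br8 leaves as bromide, `[Br-]`.

The forecaster reasoned that a neutral molecule parting into a cation and an anion would pay for the separation in electronic energy. It expected the transition state to be late and strongly polarised. The forecaster judged the primary carbon C9 easy to reach. The forecaster thought the nitrogen would be the difficult part, because its two large groups would shield the lone pair. It expected a barrier above that of a simple amino bromide. A late, ionic transition state should stretch C9-Br8 substantially beyond its normal length. The forecaster expected N4-C9 to be fairly advanced. It also expected the groups on N4 and the constraints of the ring to keep that bond somewhat long.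

Now the geometry. In the calculation the reactant has C9-Br8 of length 1.95 Å at the path's reactant end, and the product ring has N4-C9 of length 1.54 Å at the product end. And at the saddle point itself? The computed structure shows lengths of 2.00 Å for N4-C9 and 2.56 Å for C9-Br8 at the transition state. The guess of 2.10 Å for N4-C9 ended up 0.10 Å too long. The guess of 2.58 Å for C9-Br8 was 0.02 Å too long. Wiberg bond orders were taken from GFN2-xTB. The same structure carries a bond order of 0.39 for N4-C9 in the transition state and a bond order of 0.49 for C9-Br8.

How large is the barrier? Coordinates and energies stem from OrbMol v2 (a neural network potential). Barriers count from the minimum on the reactant side, in gas-phase electronic energy, unless said otherwise. This step has a barrier that comes to 37.0 kcal/mol. The blind forecast of 26.0 kcal/mol for the barrier was 11.0 kcal/mol too low. And the balance of the whole step? The ring closure as drawn carries a reaction energy of 16.6 kcal/mol between the two end minima, with the products together as an ion pair. The path was followed from a single initial conformer. The potential aims to copy ωB97M-V in def2-TZVPD. The reaction energy is uphill only because nothing solvates the ions in the gas phase: in a polar solvent such a ring closure runs downhill, to the ammonium salt.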